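`[Au+:1]<-1(<-[C:5](C)#[C:2]1c1ccc(cc1[NH2:4])-c1c([n+]2c(cccc2)s1)[O-])<-[C:3]1N(C=CN1c1c(C(C)C)cccc1C(C)C)c1c(cccc1C(C)C)C(C)C`

My organic partner is an aryl alkyne, and it sits on Au1 through C2 and C5. I draw the step: `[Au+:1]<-1(<-[C:5](C)#[C:2]1c1ccc(cc1[NH2:4])-c1c([n+]2c(cccc2)s1)[O-])<-[C:3]1N(C=CN1c1c(C(C)C)cccc1C(C)C)c1c(cccc1C(C)C)C(C)C>>[Au:1](<-[C:3]1N(C=CN1c1c(C(C)C)cccc1C(C)C)c1c(C(C)C)cccc1C(C)C)[C:2]1=[C:5](C)[NH2+:4]c2cc(-c3c([O-])[n+]4ccccc4s3)ccc21`. What happens here is the attack of an ortho heteroatom on an aryl alkyne bound to gold. C5 carries a methyl group, and the amino nitrogen N4 stands on the ring carbon ortho to the alkyne. Para to the alkyne I see a five-membered ring with sulfur and an oxido group, fused to a pyridinium ring. The neural network potential OrbMol v2 produced both geometries and energies. Arrows mark atoms through which ligands lend electrons to the metal, and neighbouring carbons with arrows are held side-on as one unit. In the starting complex Au1 holds a bis(diisopropylphenyl) imidazolylidene carbene. The system carries one positive charge overall, with no counterion. As drawn, C5-N4 forms, and Au1-C5 breaks. That closes a five-membered ring through N4, C5, C2 and two aryl carbons. In the drawing of the end, Au1 sits on C2, a double bond joins C2 and C5, and N4 carries two hydrogens and a positive charge. Now I turn to the shape. How far does N4 stand from C5 at the top of the barrier, and how far has gold let go of C5 by then? C5-N4 is 2.31 Å at the top of the barrier and 1.52 Å in the final form. Au1-C5 moves from 2.22 Å through 2.76 Å at the top of the barrier to 3.09 Å. How does gold settle onto C2? Au1-C2 reads 2.07 Å at the top of the barrier, against 2.29 Å in the starting form and 2.04 Å in the final form. The angle Au1-C2-C5 moves from 71° through 109° at the top of the barrier to 132°. What happens to the link between C2 and C5? C2-C5 moves from 1.23 Å in the starting form to 1.26 Å at the top of the barrier and to 1.33 Å in the final form. Does the carbene hold its place on Au1? Au1-C3 runs from 2.02 Å through 2.03 Å at the top of the barrier to 2.04 Å. The angle C3-Au1-C2 goes from 169° at the top of the barrier to 172° in the final form. How much does all this cost? OrbMol v2 aims to copy ωB97M-V/def2-TZVPD; a small network taught at this level on like steps corrected the electronic energies. Zero-point energy is left out of the electronic energies. Gas-phase electronic energy is meant, measured from the first minimum, save where noted. I count a climb of 20.0 kcal/mol in electronic energy to the saddle point, and I set beside it 20.0 kcal/mol as the free energy of activation at 298 K and one atmosphere (low modes treated after Grimme). One starting conformer underlies the barrier. Does the end sit above the start? The end lies at -0.5 kcal/mol in electronic energy against the start, which counts as level. In free energy at 298 K, end minus start is 3.6 kcal/mol. Thermal terms come from the potential without the correction.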